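`C[C:6]1=[CH:7][C@@H:8](OC(F)(F)F)[O:2]1>>C[C:6](/[CH:7]=[CH:8]/OC(F)(F)F)=[O:2]`

`C[C:6]1=[CH:7][C@@H:8](c2ccncc2)[O:2]1>>C[C:6](/[CH:7]=[CH:8]/c1ccncc1)=[O:2]`

Read from left to right, both reactions drawn here are of one class: each is a four-electron ring opening of a 2H-oxete.

Both reactions share one core: a four-membered ring of O2, C6, C7 and C8, with a methyl group on C6 and a double bond between C6 and C7. C7 bears one hydrogen. C8 is the saturated ring carbon, bonded to O2, C7, one hydrogen and one further group. The ring opens at O2-C8, the one bond that breaks, and no bond forms between atoms that were separate. In the same step, O2-C6 rises to a double bond, C7-C8 rises to a double bond, and C6-C7 drops to a single bond. The methyl group and the hydrogens keep their places on their carbons. The one group that is changed sits on C8, an atom of the breaking bond. The trifluoromethoxy member carries there a trifluoromethoxy group, joined to C8 through its oxygen. The 4-pyridyl member carries a six-membered ring with one nitrogen, joined to C8 through the ring carbon opposite that nitrogen. Each product is an open-chain methyl ketone: C6 is the carbonyl carbon, O2 the carbonyl oxygen, and C7 and C8 form an alkene that ends in the changed group.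

Electronic energy and the level B3LYP-D3(BJ)/def2-SVP apply to every barrier here; both members' barriers are counted from the reactant at its lowest located minimum; each structure is the one optimised in the gas phase, with the solvent model added by a single-point calculation; a gap is called only where it is larger than 1.0 kcal/mol. The trifluoromethoxy member comes to a barrier of 17.9 kcal/mol in the gas phase, the 4-pyridyl member to one of 19.9 kcal/mol; the trifluoromethoxy member's is the lower by 2.0 kcal/mol. The barriers in a conductor-like polarizable continuum model of acetonitrile are 17.6 kcal/mol for the trifluoromethoxy member and 19.0 kcal/mol for the 4-pyridyl member: the two lie 1.4 kcal/mol apart, and the trifluoromethoxy member has the lower barrier. The barriers move by -0.3 kcal/mol for the trifluoromethoxy member and by -0.9 kcal/mol for the 4-pyridyl member between the gas phase and the conductor-like model of acetonitrile; the gap between the two, counted as the 4-pyridyl member's barrier less the trifluoromethoxy member's, changes from +2.0 kcal/mol to +1.4 kcal/mol, by 0.6 kcal/mol. Taking the counted pairs of the class together, 368 pairs of 264 reactions, a barrier's move has a median size of 1.8 kcal/mol, a gap's move one of 0.4 kcal/mol, and eight of ten gaps move by no more than 0.9 kcal/mol; the order that is called in the gas phase, in 296 pairs, stands in the conductor-like model of acetonitrile in 287, is turned round in none and is too close to call in 9; this pair is among those counted. As for a further pair of this class, the gap in the gas phase carries over to the conductor-like model of acetonitrile as it is, within 0.9 kcal/mol in eight cases of ten; the barriers themselves move at least twice as far: 1.8 kcal/mol in the median against 0.4 kcal/mol; what is counted is what the change of medium does to a pair's gap, not the error of the continuum model. This pair's own move of the gap, 0.6 kcal/mol, lies within the 0.9 kcal/mol that covers eight cases of ten; the trifluoromethoxy member has the lower barrier in the gas phase and in the conductor-like model of acetonitrile alike: the order holds.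

How often such an estimate holds was counted on some computed cases of the class; for further cases it may hold less often.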